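I begin with what the forecaster could see. It had the drawn structures, the list of bonds that change, the level and the medium. It had no number of the calculation.

The reactant is `C[NH:7][CH2:4][NH:2][N:1]=O`. I read it atom by atom. C4 is a methylene carbon between two nitrogens, N7 and N2. N7 carries a methyl group and a hydrogen. N2 carries a hydrogen and the nitroso nitrogen N1. The products are `[NH:2]=[CH2:4]` and `C[NH:7][N:1]=O`. I set the two sides next to each other. N7-N1 forms. C4-N7 breaks. N2-N1 breaks. C4-N2 rises to a double bond. The reacting atoms N7, C4, N2 and N1 make a ring of four atoms at the transition state. I commit to that and go on.

Now the forecast. The forecaster pictured the lone pair of N7 attacking N1 while the bond from N2 to N1 lengthens. It reasoned that a ring of four atoms would align the attacking pair and the departing bonds poorly, so the barrier should be raised by that. The forecaster thought that a weak nitrogen-nitrogen bond and a good donor at N7 would help. It reasoned that the growing imine would help too, so the barrier should stay short of extreme. For the lengths, the forecaster expected both breaking bonds to be stretched beyond their normal values. It expected the nitrogen-nitrogen bond to be the shorter of the two, since it was thought to be shorter in the reactant. The forecaster judged the exchange of one nitrosamine for another to be about thermoneutral, so the transition state should be central.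

Next, the geometry of the saddle point. The calculation gives 1.86 Å for N7-N1 and 1.93 Å for C4-N7 and 2.15 Å for N2-N1 at the transition state.

I want bond orders beside the lengths, and I fix the terms: bond orders are Wiberg bond orders in the IAO basis and charges are IAO charges, at B3LYP-D3(BJ)/def2-SVP on the data set's geometries. The calculation gives N7-N1 with a bond order of 0.64 at the transition state and C4-N7 with a bond order of 0.45. It also gives N2-N1 with a bond order of 0.31 and C4-N2 with a bond order of 1.50. On how far each has come: N7-N1 has made 46% of its change in bond order, and C4-N7 has made 57% of its change in bond order. For the nitrogen-nitrogen bond that breaks, N2-N1 has made 76% of its change in bond order. Over the three, on average the three forming and breaking bonds stand at 60% of their change in bond order.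

Now I need energies. The convention is this: the level is B3LYP-D3/TZVP in the gas phase and the energies are given in electronic energy, unless something else is named; a barrier is counted from the reactant as the data set optimised it on its own. The energies are the RGD1 data set's own, at B3LYP-D3/TZVP; the set assigned the saddle point to this reaction with a trained classifier and reports no path followed from it at a DFT level; bond orders and charges are ours, at B3LYP-D3(BJ)/def2-SVP on the data set's geometries. How high is the saddle point? The calculation gives a barrier of 60.5 kcal/mol in electronic energy at B3LYP-D3/TZVP in the gas phase (above the reactant as the data set optimised it on its own). How do the two sides compare? The calculation gives a reaction energy of 17.3 kcal/mol in electronic energy at B3LYP-D3/TZVP in the gas phase (between the molecules of the two sides, each as the data set optimised it on its own). At this level, with the products separate, the calculation puts the reaction further uphill than the forecaster's guess of about thermoneutral. For the back reaction it gives a reverse barrier of 43.2 kcal/mol in electronic energy at B3LYP-D3/TZVP in the gas phase (above the separate products, each as the data set optimised it on its own).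

Now the verdicts, guess by guess. On the barrier: the blind forecast of 40.0 kcal/mol for the barrier in electronic energy at B3LYP-D3/TZVP in the gas phase (above the reactant as the data set optimised it on its own) came out 20.5 kcal/mol too low. On the carbon-nitrogen bond that breaks: the blind forecast of 2.00 Å for C4-N7 at the transition state came out 0.07 Å too long, which counts as a hit. On the nitrogen-nitrogen bond that breaks: the forecast of 1.85 Å for N2-N1 came out 0.30 Å too short. On the look of the transition state: the blind forecast that the transition state would be central holds: the saddle point is central.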